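`[Ni:5]([Cl:3])([CH2:6][CH2:1]c1ccc(NC(=O)NS(c2ccc(cc2)C)(=O)=O)cc1C)<-[P:2](C)(C(C)(C)C)C(C)(C)C`

The organic partner is an arylethyl chain, held on Ni5 through its end carbon C6, and you asked what it costs that chain to give a hydrogen to the metal. Here is the step.

`[Ni:5]([Cl:3])([CH2:6][CH2:1]c1ccc(NC(=O)NS(c2ccc(cc2)C)(=O)=O)cc1C)<-[P:2](C)(C(C)(C)C)C(C)(C)C>>[NiH:5]<-1(<-[P:2](C(C)(C)C)(C(C)(C)C)C)(<-[CH2:6]=[CH:1]1c1ccc(NC(=O)NS(=O)(c2ccc(cc2)C)=O)cc1C)[Cl:3]`

A neural network potential named OrbMol v2 yielded the energies and geometries. An arrow marks a ligand atom that lends electrons to the metal, and arrows from neighbouring carbons stand for one side-on hold. What happens here is the loss of a beta hydrogen from a nickel alkyl to the metal. At the start Ni5 holds di-tert-butylmethylphosphine and chloride. The next carbon along the chain, C1, carries H1 and the aryl ring. That ring bears a methyl group beside its point of attachment and, opposite that point, a urea whose far nitrogen carries a sulfonyl group with a methylphenyl ring. The drawing omits it, but at the start H1 and C1 are already held by Ni5, an agostic contact. As drawn, Ni5-H1 forms, and C1-H1 breaks. The end form holds the alkene side-on through C6 and C1, with H1, Cl3 and P2 also on Ni5. At the start C6 stands across Ni5 from P2, at the end the former H1 from Cl3; forms with the ligands rearranged were not examined.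

The forecaster worked blind, with the drawing, the type of step and a note on the start, and no number. It reasoned that much of the usual cost of bringing the hydrogen to the metal had already been paid in the starting minimum, leaving only a short slide of H1 from C1 onto Ni5 while C6 and C1 tightened toward a side-on alkene. It judged that the bulky phosphine favoured low coordination and that the phosphine and the alkyl carbon opposite it weakened each other, which mildly helped the change as that carbon became part of a weaker alkene donor. It took the chloride, a weak donor facing the agostic site, as leaving the forming hydride free to bond well to Ni5. It counted the aryl ring on C1 as a help to the breaking of C1-H1 through conjugation with the new alkene, though the ortho methyl twisted the ring and gave back part of that gain, and it set aside the distant urea and sulfonyl portion as minor. It therefore settled on a small barrier, with the saddle point lying toward the hydride product on a flat surface and Ni5-H1 already short there, a little longer than in a normal nickel hydride.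

Now turn to the calculation. All three points were computed with paired spins, as a singlet. Start with the hydrogen in motion. Before the step C1-H1 is 1.24 Å, and Ni5-C1 is 2.10 Å before the step. At the transition state Ni5-H1 measures 1.44 Å; it is 1.60 Å before the step and 1.44 Å after the step. On Ni5-H1 at the saddle the forecaster said 1.47 Å, which is 0.03 Å too long. No length is given for C1-H1 in the transition structure, where the method is less certain. OrbMol v2 aims to copy ωB97M-V with def2-TZVPD. Look next at the chain and at the other contacts on the metal. Before the step Ni5-C6 is 1.89 Å, at the saddle point 2.01 Å, and C6-C1 runs from 1.47 Å through 1.39 Å at the transition state to 1.36 Å. Ni5-P2 measures 2.21 Å at the transition state, against 2.28 Å before the step and 2.15 Å after the step, and Ni5-Cl3 is 2.17 Å before the step, 2.21 Å at the saddle point and 2.24 Å after the step.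

Now for the answer to your question. Values are gas-phase electronic energy, counted from the first minimum; electronic energies were corrected by a small network taught on like steps at ωB97M-V/def2-TZVPD. The chain crosses a 2.5 kcal/mol barrier. The path was traced from one initial conformer. The end lies at 0.5 kcal/mol against the start, which counts as level. The forecast of 5.0 kcal/mol for the barrier turned out 2.5 kcal/mol too high. One barrier of the step, forward or back, lies near the method's error. Zero-point energy is left out of the electronic energies, while a hydrogen moves in this step. The remaining steps of the cycle were not computed.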